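The forecaster had the drawing of the reaction and the list of bonds that change, and it saw no number from any calculation. It had no energies, no lengths and no charges to go on. The reaction as drawn is `CC(C)[C:8]#[N+:6][O-:4].N#C[C:3]#[C:1]C#N>>CC(C)[c:8]1[n:6][o:4][c:1](C#N)[c:3]1C#N`. As drawn, from left to right, this step is a 1,3-dipolar cycloaddition of a nitrile oxide to an alkyne. Partner A is `CC(C)[C:8]#[N+:6][O-:4]`, which bears O4, N6 and C8, and partner B is `N#C[C:3]#[C:1]C#N`, which bears C1 and C3.

Reading the drawing as any chemist would, C8 of partner A carries the isopropyl group and is joined to N6, and N6 is joined to O4. N6 has a formal positive charge and O4 a formal negative one. Partner B has a triple bond between C1 and C3, with a cyano group on each of those carbons. Two bonds form, C8-C3 and O4-C1. The product is a ring of five atoms, C8, N6, O4, C1 and C3, with the isopropyl group still on C8 and both cyano groups still in place.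

What would someone expect from that drawing alone? The forecaster reasoned that the two cyano groups would lower the empty orbital of the triple bond substantially. It expected a low barrier on that account, and it expected the step to release a great deal of energy. The forecaster thought that this large release would push the transition state early, with long forming bonds. The forecaster mistook C8 for the more nucleophilic end of partner A and O4 for the weakly nucleophilic one, though in a nitrile oxide the oxygen is the more nucleophilic end. The forecaster concluded that the carbon-carbon bond should be more advanced than the carbon-oxygen bond, and it expected the carbon-oxygen distance to be the longer of the two.

Now the calculation, and the geometry before any energy. The optimised saddle point has a C8-C3 distance of 2.22 Å at the transition state. The forecast of 2.30 Å for C8-C3 came out 0.08 Å too long, which counts as a hit. Across the oxygen side of the ring sits an O4-C1 distance of 2.21 Å. The forecast of 2.50 Å for O4-C1 came out 0.29 Å too long. For a sense of scale, the path closes with a C8-C3 distance of 1.44 Å at the product end of the path and an O4-C1 distance of 1.34 Å.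

Distances alone tell me little about how much bonding is there, so the next check is the bond orders. Charges are IAO charges and bond orders are Wiberg bond orders in the IAO basis, at B3LYP-D3(BJ)/def2-SVP. The saddle point carries a bond order of 0.26 for C8-C3 at the transition state and a bond order of 0.23 for O4-C1. The bonds already present in the partners stand at a bond order of 1.42 for N6-O4, a bond order of 2.14 for C8-N6 and a bond order of 2.27 for C3-C1. Measured against the whole path, C8-C3 has made 22% of its change in bond order, and O4-C1 has made 19% of its change in bond order. The two forming bonds have made 20% of their change in bond order on average, and the same structure has a synchronicity of 0.94 at the transition state. Along the path the bonds change in one stage. On the position of the saddle point, the blind forecast that the transition state would be early holds: the saddle point is early. At that same structure, partner A has given up 0.17 e of charge at the transition state, and partner B has taken up 0.17 e of charge at the transition state.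

Now the energy, which is what a chemist planning this reaction wants most. Energies are given in electronic energy at B3LYP-D3(BJ)/def2-TZVP//B3LYP-D3(BJ)/def2-SVP in the gas phase and a barrier is counted from the separated molecules, unless something else is named. The climb can be split into two parts: the cost of distorting each partner into its saddle point shape, and the interaction between the distorted partners. The electronic distortion energy of partner B at B3LYP-D3(BJ)/def2-SVP in the gas phase, 9.8 kcal/mol, is smaller than that of partner A, 15.0 kcal/mol. Set against that stands an electronic interaction energy of -19.5 kcal/mol between the two distorted partners at the transition state at B3LYP-D3(BJ)/def2-SVP in the gas phase. The 15.0 kcal/mol of electronic energy to distort partner A, the 9.8 kcal/mol of electronic energy to distort partner B and the electronic interaction energy of -19.5 kcal/mol between them add up to the barrier of 5.3 kcal/mol in electronic energy above the separated molecules at B3LYP-D3(BJ)/def2-SVP in the gas phase. For the step as a whole the calculation has a reaction energy of -72.0 kcal/mol between the separate, relaxed molecules of the two sides, in electronic energy at B3LYP-D3(BJ)/def2-TZVP//B3LYP-D3(BJ)/def2-SVP in the gas phase. For the climb itself it has a barrier of 7.3 kcal/mol above the separated molecules, in electronic energy at B3LYP-D3(BJ)/def2-TZVP//B3LYP-D3(BJ)/def2-SVP in the gas phase. The blind forecast of 9.0 kcal/mol for the barrier in electronic energy above the separated molecules at B3LYP-D3(BJ)/def2-TZVP//B3LYP-D3(BJ)/def2-SVP in the gas phase came out 1.7 kcal/mol too high, which counts as a hit. On the same geometries the more reliable ωB97M-V/def2-TZVP gives this step a reaction energy of -84.2 kcal/mol.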